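Let us begin with what the forecaster has on the board: the structures, the bonds that change, the level and the medium. It has no number from the calculation, neither a length nor an energy, and that is the position we want to keep in mind for the next few minutes.

We write the step out in full: `C[S:3]Cc1cc(F)cc(F)c1.C[CH:8](C)[Br:1]>>C[S@+:3](Cc1cc(F)cc(F)c1)[CH:8](C)C.[Br-:1]`. As drawn, from left to right, this step is a bimolecular alkylation of a sulfide by an alkyl halide to a sulfonium salt. Partner A is `C[S:3]Cc1cc(F)cc(F)c1`, which bears S3, and partner B is `C[CH:8](C)[Br:1]`, which bears Br1 and C8.

Let us read the drawing slowly. On the left, S3 carries a methyl group and a methylene, and that methylene leads to a benzene ring with two fluorines. C8 carries two methyl groups, a hydrogen and Br1. On the right, S3 carries three carbon groups and a positive formal charge, and Br1 stands alone as bromide with a negative formal charge. So S3-C8 forms and C8-Br1 breaks.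

Now we retell what the forecaster made of these drawings. The forecaster thought that the two fluorines would pull electron density from the ring. It reasoned that the methylene should insulate S3 from them, so that the nucleophilicity of S3 would drop only slightly. The forecaster expected the two methyl groups on C8 to raise the barrier. It judged bromide a good leaving group and expected C8-Br1 to stretch readily. The forecaster reasoned that charge would separate along the path, and that the polar medium should stabilise the transition state. It thought that S3-C8 should show considerable bond formation at the transition state. The forecaster concluded that the barrier should lie in the range of neutral sulfur nucleophiles attacking secondary bromides in a polar medium. The forecaster guessed a number for each of the two changing bonds and for the barrier. It concluded that the transition state would be central.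

Now we turn to the calculation and take its path as a whole. The path has a single stage. The saddle point on that path has a single imaginary frequency of 292i cm-1.

How far apart do the atoms stand there? We look at the bond that breaks, C8-Br1, and find a C8-Br1 distance of 2.03 Å at the reactant end of the path and a C8-Br1 distance of 2.71 Å at the transition state. The forecast of 2.55 Å for C8-Br1 is 0.16 Å shorter than the calculated value. For the bond that forms, S3-C8, the optimised structures have an S3-C8 distance of 1.86 Å at the product end of the path and an S3-C8 distance of 2.67 Å at the transition state. On that distance, the forecast of 2.45 Å for S3-C8 is 0.22 Å shorter than the calculated value.

Distances alone leave open how far each bond has come, so we need a second measure. Bond orders are Wiberg bond orders in the IAO basis and charges are IAO charges, at B3LYP-D3(BJ)/ma-def2-SVP (with p functions on hydrogen). The optimised structure carries an S3-C8 bond order of 0.28 at the transition state and a C8-Br1 bond order of 0.35. S3-C8 stands at 30% of its change in bond order, and C8-Br1 stands at 62% of its change in bond order. The two forming and breaking bonds have made 46% of their change in bond order on average. As to the character of the saddle point, the blind forecast that the transition state would be central holds: this is a central transition state. At the transition state, S3-C8 is less advanced than C8-Br1. The motion over the saddle point gives a further view of the two bonds. S3-C8 makes up 55% of the stretching of the two forming and breaking bonds in the imaginary mode, and C8-Br1 makes up 45% of the stretching of the two forming and breaking bonds in the imaginary mode.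

Where has the charge gone? We put each atom beside itself. S3 goes with a charge of 0.05 e on S3 at the reactant end of the path and a charge of 0.21 e on S3 at the transition state. C8 has a charge of -0.06 e on C8 at the reactant end of the path and a charge of 0.10 e on C8 at the transition state. Br1 has a charge of -0.19 e on Br1 at the reactant end of the path and a charge of -0.72 e on Br1 at the transition state. Counted by molecule, partner A has given up 0.23 e of charge at the transition state, and partner B has taken up 0.23 e of charge at the transition state.

What do the frontier orbitals of the two molecules look like? Partner A has the HOMO of partner A at -6.4 eV at B3LYP-D3(BJ)/ma-def2-SVP (with p functions on hydrogen) and the LUMO of partner A at -1.1 eV at B3LYP-D3(BJ)/ma-def2-SVP (with p functions on hydrogen). Partner B has the HOMO of partner B at -7.7 eV at B3LYP-D3(BJ)/ma-def2-SVP (with p functions on hydrogen) and the LUMO of partner B at -0.6 eV at B3LYP-D3(BJ)/ma-def2-SVP (with p functions on hydrogen). The gap from the HOMO of partner A to the LUMO of partner B at B3LYP-D3(BJ)/ma-def2-SVP (with p functions on hydrogen), 5.8 eV, is smaller than the gap from the HOMO of partner B to the LUMO of partner A at B3LYP-D3(BJ)/ma-def2-SVP (with p functions on hydrogen), 6.6 eV.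

Now we come to the energies, and we fix the convention on the board. The level is ωB97M-V/def2-TZVP//B3LYP-D3(BJ)/ma-def2-SVP (with p functions on hydrogen) in a conductor-like polarizable continuum model of acetonitrile and the energies are given in electronic energy, unless something else is named; a barrier is counted from the separated molecules; the geometries were optimised in that medium too.

What does it cost to distort the two molecules into the shape they have at the top? The electronic distortion energy of partner B at B3LYP-D3(BJ)/ma-def2-SVP (with p functions on hydrogen) in a conductor-like polarizable continuum model of acetonitrile, 21.4 kcal/mol, is larger than that of partner A, 0.1 kcal/mol. The 0.1 kcal/mol of electronic energy to distort partner A, the 21.4 kcal/mol of electronic energy to distort partner B and the electronic interaction energy of -9.3 kcal/mol between them add up to the barrier of 12.2 kcal/mol in electronic energy above the separated molecules at B3LYP-D3(BJ)/ma-def2-SVP (with p functions on hydrogen) in a conductor-like polarizable continuum model of acetonitrile.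

Two energies remain for the board. Across the whole step, the calculation has a reaction energy of -4.0 kcal/mol in electronic energy between the separate, relaxed molecules of the two sides at ωB97M-V/def2-TZVP//B3LYP-D3(BJ)/ma-def2-SVP (with p functions on hydrogen) in a conductor-like polarizable continuum model of acetonitrile. For the climb itself we write down a barrier in electronic energy above the separated molecules at ωB97M-V/def2-TZVP//B3LYP-D3(BJ)/ma-def2-SVP (with p functions on hydrogen) in a conductor-like polarizable continuum model of acetonitrile that comes to 19.4 kcal/mol. The blind forecast of 25.0 kcal/mol for the barrier in electronic energy above the separated molecules at ωB97M-V/def2-TZVP//B3LYP-D3(BJ)/ma-def2-SVP (with p functions on hydrogen) in a conductor-like polarizable continuum model of acetonitrile lies 5.6 kcal/mol over the calculated value.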